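`C/[N+:8]([CH2-:3])=[CH:1]/[C:9](C)=O.C/[CH:6]=[CH:2]/CC#N`

How does the five-membered ring in this reaction get made, bond by bond?

Two bonds have to be made, C1-C6 and C3-C2, and none has to be broken. C6-C2, drawn double in the alkene, drops to a single bond, and so does C1-N8, drawn double in the ylide. Here is the step as drawn: `C/[N+:8]([CH2-:3])=[CH:1]/[C:9](C)=O.C/[CH:6]=[CH:2]/CC#N>>C[N:8]1[CH2:3][C@@H:2](CC#N)[C@H:6](C)[C@@H:1]1[C:9](C)=O`. As drawn, from left to right, this step is a 1,3-dipolar cycloaddition of an azomethine ylide to an alkene.

Now read the two partners atom by atom. In the ylide `C/[N+:8]([CH2-:3])=[CH:1]/[C:9](C)=O`, N8 carries a methyl group and the positive formal charge; it is joined to C3, the methylene end with the negative formal charge, and by a double bond to C1. C1 bears C9, the carbonyl carbon of a ketone group. In the alkene `C/[CH:6]=[CH:2]/CC#N`, C6 bears a methyl group and C2 bears the cyanomethyl group. So C3 goes to C2 and C1 goes to C6, and the ring that closes holds N8, C3, C2, C6 and C1. In the product `C[N:8]1[CH2:3][C@@H:2](CC#N)[C@H:6](C)[C@@H:1]1[C:9](C)=O`, the ketone group stays on C1, the methyl group on C6 and the cyanomethyl group on C2. The path in the calculation passes through an exo transition state, with the ketone's carbonyl group s-cis to the C1-N8 double bond.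

Two conventions hold from here on. The level is B3LYP-D3(BJ)/def2-SVP in the gas phase, the energies are given in electronic energy and a barrier is counted from the complex of the two partners, unless something else is named. Charges are IAO charges and bond orders are Wiberg bond orders in the IAO basis.

Look at C1-C6 and C3-C2 on the climb: once 26% of the stretch of the path in which the bonds change lies behind, the electronic energy at B3LYP-D3(BJ)/def2-SVP in the gas phase has come to 11.3 kcal/mol above the complex of the two partners; C1-C6 measures 2.77 Å (bond order 0.12), C3-C2 measures 2.37 Å (0.21).

Where does the transition state lie? The transition state comes at 39% of the stretch of the path in which the bonds change. How high does it stand? The climb comes out as a 13.2 kcal/mol barrier above the complex of the two partners, in electronic energy at B3LYP-D3(BJ)/def2-SVP in the gas phase. Alongside it stands a 15.4 kcal/mol barrier above the complex of the two partners, in electronic energy at ωB97M-V/def2-TZVP//B3LYP-D3(BJ)/def2-SVP in the gas phase.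

Which of the two new bonds has come further at the transition state? At the transition state, C1-C6 is less advanced than C3-C2. How far have the two come on average? The two forming bonds have made 33% of their change in bond order at the transition state, on average: by that measure (under 40% early, over 60% late) it is early; where it lies on the way, in per cent of the stretch, is another measure.

The path runs in one stage. Do C1-C6 and C3-C2 change together or one after the other? Along the path C1-C6 lags behind C3-C2. C3-C2 reaches half of its change at 42% of the stretch of the path in which the bonds change, and C1-C6 reaches half of its change at 63% of that stretch.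

Look again at C1-C6 and C3-C2: once 100% of the stretch of the path in which the bonds change lies behind, the electronic energy at B3LYP-D3(BJ)/def2-SVP in the gas phase has come to 24.3 kcal/mol below the complex of the two partners; C1-C6 measures 1.66 Å (bond order 0.90), C3-C2 measures 1.55 Å (0.98). The point at 100% of that stretch is not the path's end: its energy stands 11.5 kcal/mol above the minimum at the product end of the path. The step as a whole has a reaction energy of -35.8 kcal/mol between the minima at the two ends of the path, in electronic energy at B3LYP-D3(BJ)/def2-SVP in the gas phase. For steps of this kind the more reliable ωB97M-V/def2-TZVP puts the reaction energy about 9 kcal/mol lower than B3LYP-D3(BJ)/def2-SVP does, which would make it about -45 kcal/mol for this step.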